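What does this molecule turn into, and which bonds are made and lost on the way?

Start with the drawing, `CCC[CH2:9][CH2:5][N+:8](C)(C)[CH2-:3]>>C[N:8](C)[CH3:3].CCC[CH:9]=[CH2:5]`: N8 bears a formal positive charge and four carbons, namely two methyl groups, the methylene end C3 with its formal negative charge, and C5 of the pentyl chain. C5 is a methylene group, and its neighbour C9, also a methylene group, holds H9 and a propyl chain.

As drawn, from left to right, this step is an alpha',beta elimination of a free ammonium ylide over five centres, the ylide carbon taking the beta hydrogen, giving an alkene and a tertiary amine.

The left side holds the ylide with its pentyl chain; the right side holds trimethylamine and the alkene `[CH2:5]=[CH:9]CCC`. The new bond on the product side is H9-C3, and it turns C3 into a methyl group. Gone are H9-C9 and C5-N8. C9-C5 rises to a double bond, with C5 as the alkene's methylene end and the propyl chain on C9. In the amine, N8 is neutral and carries three methyl groups, and C3 bears no formal charge.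

Reaction energies are differences between the separate, relaxed molecules of the two sides; electronic energies in the gas phase are used throughout; one set of geometries, optimised at B3LYP-D3(BJ)/def2-SVP, serves both levels.

For this step the calculation gives a reaction energy of -47.7 kcal/mol at B3LYP/def2-SVP and of -41.1 kcal/mol at B3LYP-D3(BJ)/def2-SVP; that is a shift of +6.6 kcal/mol.

For this class (34 counted steps), the shift has its median at +7.7 kcal/mol; +6.8 kcal/mol to +7.9 kcal/mol holds eight of ten; this step, one of those counted, lies under that span.

Given a further step of the class, add 7.7 kcal/mol to the value at B3LYP/def2-SVP, and the result estimates that step's reaction energy at B3LYP-D3(BJ)/def2-SVP, usually to within 0.9 kcal/mol, as far as that span reaches from the median; it is the shift's spread that the margin measures: how near either level comes to the true value is another matter.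

For this step the rule yields -47.7 kcal/mol plus 7.7 kcal/mol, that is -40.0 kcal/mol; the value computed at B3LYP-D3(BJ)/def2-SVP is -41.1 kcal/mol; the difference, 1.1 kcal/mol, is outside the margin.

How often such an estimate holds was counted on some computed cases of the class; for further cases it may hold less often.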